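In the furan `C[c:1]1[cH:9][cH:2][c:3](C)o1` the two ring carbons next to the oxygen, C1 and C3, each carry a methyl group, while C2 and C9 each carry a hydrogen. In `[CH2:6]=[CH:7]C=O` the aldehyde group sits on C7, and C6 is a plain methylene end.

Which bonds must change to reach `C[C@:1]12[CH:9]=[CH:2][C@:3](C)(O1)[C@@H:7](C=O)[CH2:6]2`? C1-C6 forms and C3-C7 forms. C1-C9 drops to a single bond, C2-C3 drops to a single bond, C6-C7 drops to a single bond, and C9-C2 rises to a double bond. The oxygen stays bonded to C1 and C3 and becomes a bridge in the bicyclic product. C7, with its aldehyde group, ends up beside the methyl-bearing C3.

What shape does the saddle point have? There the reacting atoms form a ring of six atoms, the arrangement is endo, and the enal is s-cis. This saddle point and the minima on both sides were optimised at B3LYP-D3(BJ)/def2-SVP; every other level named below is a single point on those geometries.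

How high is the barrier at the geometry's own level? A convention comes before any energy: barriers are counted from the separated molecules; unless something else is named they are given in electronic energy, in the gas phase, at B3LYP-D3(BJ)/def2-SVP. For the step the calculation finds an 11.4 kcal/mol barrier in electronic energy above the separated molecules at B3LYP-D3(BJ)/def2-SVP in the gas phase. The two sides are separated by a reaction energy in electronic energy between the separate, relaxed molecules of the two sides at B3LYP-D3(BJ)/def2-SVP in the gas phase that comes to -8.0 kcal/mol.

What does the dispersion term contribute to that number? With the term left out, the result is a 20.8 kcal/mol barrier in electronic energy above the separated molecules at B3LYP/def2-SVP//B3LYP-D3(BJ)/def2-SVP in the gas phase. Stated as a shift, at B3LYP-D3(BJ)/def2-SVP, in electronic energy, the D3(BJ) dispersion term lowers the barrier, counted from the separated molecules, by 9.4 kcal/mol. The reaction energy at that level is a reaction energy in electronic energy between the separate, relaxed molecules of the two sides at B3LYP/def2-SVP//B3LYP-D3(BJ)/def2-SVP in the gas phase that comes to 1.2 kcal/mol.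

What does another level with the same basis set and the same dispersion term give? Here the saddle point has an 8.3 kcal/mol barrier in electronic energy above the separated molecules at PBE0-D3(BJ)/def2-SVP//B3LYP-D3(BJ)/def2-SVP in the gas phase. Against the geometry's own level, going from B3LYP-D3(BJ)/def2-SVP to PBE0-D3(BJ)/def2-SVP//B3LYP-D3(BJ)/def2-SVP, in electronic energy in the gas phase, lowers the barrier, counted from the separated molecules, by 3.1 kcal/mol. Beside it stands a reaction energy in electronic energy between the separate, relaxed molecules of the two sides at PBE0-D3(BJ)/def2-SVP//B3LYP-D3(BJ)/def2-SVP in the gas phase that comes to -16.8 kcal/mol.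

And the two levels with the other basis set? One of them yields a 16.3 kcal/mol barrier in electronic energy above the separated molecules at M06-2X/def2-TZVP//B3LYP-D3(BJ)/def2-SVP in the gas phase, and going from B3LYP-D3(BJ)/def2-SVP to M06-2X/def2-TZVP//B3LYP-D3(BJ)/def2-SVP, in electronic energy in the gas phase, raises the barrier, counted from the separated molecules, by 4.9 kcal/mol. Its companion is a reaction energy in electronic energy between the separate, relaxed molecules of the two sides at M06-2X/def2-TZVP//B3LYP-D3(BJ)/def2-SVP in the gas phase that comes to -9.0 kcal/mol. The remaining level yields a 16.3 kcal/mol barrier in electronic energy above the separated molecules at ωB97M-V/def2-TZVP//B3LYP-D3(BJ)/def2-SVP in the gas phase, and going from B3LYP-D3(BJ)/def2-SVP to ωB97M-V/def2-TZVP//B3LYP-D3(BJ)/def2-SVP, in electronic energy in the gas phase, raises the barrier, counted from the separated molecules, by 4.8 kcal/mol. For the two sides of the step it returns a reaction energy in electronic energy between the separate, relaxed molecules of the two sides at ωB97M-V/def2-TZVP//B3LYP-D3(BJ)/def2-SVP in the gas phase that comes to -13.1 kcal/mol.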